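Look at the drawn structures with me, and start with what sits on the reacting atoms. The reactant is `N/C=[CH:7]\[C:5]([OH:8])=[CH2:9]`. C5 carries the hydroxyl oxygen O8, a double bond to the terminal methylene carbon C9, and a single bond to C7. C7 is itself one end of a double bond whose other carbon bears the amino group. Now the product, `[H]/[O+:8]=[C-:5]\[CH2:9]/[CH:7]=C\N`. Here C7 is attached to C9, and C5 is left with two neighbours only, O8 and C9, drawn with a formal negative charge on C5 and a formal positive charge on O8. What has to happen, then? C7-C9 forms and C5-C7 breaks, so the carbon chain with the amino group moves from C5 to the neighbouring carbon. In the drawing C5-C9 drops to a single bond, and C5-O8 rises to a double bond. At the transition state C5, C7 and C9 make a ring of three atoms, and O8 stands outside it.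

What would you say with the structures alone in hand? The forecaster reasoned that the step destroys a carbon-carbon pi bond and the extended conjugation, so it expected a strongly uphill step. It thought that the hydroxyl lone pair and the amino group would not make up for that loss. The forecaster pictured a bridged arrangement with C7 partly bonded to both C5 and C9. Because of the steep climb, it expected a late transition state, with the barrier standing only somewhat above the reaction energy. It reasoned that C7 would lean over toward C9, so that the new bond should develop before the old one lets go. It expected no intermediate and a path in a single stage.

Now walk the path from the reactant end. Two conventions before any number: energies are given in electronic energy at B3LYP-D3(BJ)/def2-SVP in the gas phase, unless something else is named, and a barrier is counted from the minimum at the reactant end of the path; and by bond order is meant the Wiberg bond order in the IAO basis.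

Where do the three ring atoms stand at the start of the stretch? Watch the distance from C7 to each of its two partners: 2% into the stretch of the path in which the bonds change, the electronic energy at B3LYP-D3(BJ)/def2-SVP in the gas phase stands at 26.4 kcal/mol above the minimum at the reactant end of the path; C7-C9 is 2.26 Å long (bond order 0.03), C5-C7 is 1.49 Å long (1.00).

Next you reach the top. How high is it? The calculation gives a barrier in electronic energy above the minimum at the reactant end of the path at B3LYP-D3(BJ)/def2-SVP in the gas phase that comes to 69.3 kcal/mol. A second level on the same geometry yields a barrier in electronic energy above the minimum at the reactant end of the path at ωB97M-V/def2-TZVP//B3LYP-D3(BJ)/def2-SVP in the gas phase that comes to 69.1 kcal/mol. As for the height, the blind forecast of 62.0 kcal/mol for the barrier in electronic energy above the minimum at the reactant end of the path at B3LYP-D3(BJ)/def2-SVP in the gas phase lies 7.3 kcal/mol under the calculated value.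

And where on the path does that top lie? The transition state comes at 42% of the stretch of the path in which the bonds change. On its position: the blind forecast that the transition state would be late does not hold: judged by how far the bond changes have come, the transition state is central.

Do the two bonds at C7 change as a pair? The forecast that C7-C9 would change before C5-C7 along the path holds: along the path C5-C7 lags behind C7-C9.

Move on past the top and look again at the same two distances and their bond orders: 75% into the stretch of the path in which the bonds change, the electronic energy at B3LYP-D3(BJ)/def2-SVP in the gas phase stands at 60.5 kcal/mol above the minimum at the reactant end of the path; C7-C9 is 1.54 Å long (bond order 0.89), C5-C7 is 1.87 Å long (0.40).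

One question is left, the shape of the whole profile. The blind forecast that the path would run in one stage holds: the path runs in one stage.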